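An isopropyl ester group and an ethoxy group sit at the reacting atoms of `CC(C)O[C:10](=[O:8])[CH:5]=[C:3]=[O:6].CCO[C:7]#[CH:9]>>CCO[c:7]1[o:8][c:10](OC(C)C)[cH:5][c:3](=[O:6])[cH:9]1`. As drawn, from left to right, this step is a [4+2] cycloaddition of an alpha-oxoketene with an alkyne to a 4H-pyran-4-one.

What stands on each reacting atom? In the alpha-oxoketene, C10 is the carbonyl carbon of the ester: it bears the isopropoxy group and the oxygen O8, and it is joined to C5. C5 carries one hydrogen and links C10 to C3. C3 is the ketene carbon, doubly bonded to both C5 and O6. In the alkyne, C7 bears the ethoxy group, and C9, at the other end of the triple bond C7-C9, bears one hydrogen.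

Which bonds are new? Two bonds form, both between the two molecules. O8, the carbonyl oxygen of the ester, bonds to C7, the alkyne carbon with the ethoxy group. C3, the ketene carbon, bonds to C9, the alkyne carbon with the hydrogen.

What becomes of the bonds already there? O8-C10 drops to a single bond, and C5-C3 drops to a single bond. C10-C5 rises to a double bond. C7-C9 drops from a triple to a double bond. C3-O6 is drawn as a double bond on both sides of the arrow.

What does the product hold that the reactants lack? It has a six-membered ring of five carbons and one oxygen, closed by the two new bonds. O8 now stands in that ring between C7 and C10, each with its alkoxy group, and C3 bears O6 as a ring ketone.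

Electronic energies in the gas phase, barriers from the separated molecules; both levels on geometries from B3LYP-D3(BJ)/def2-SVP. Between M06-2X/def2-TZVP and ωB97M-V/def2-TZVP this step's barrier moves by -0.3 kcal/mol: from 10.2 kcal/mol to 9.9 kcal/mol. For that change the class's median is -1.0 kcal/mol over 127 steps computed alike; eight of ten lie between -1.6 kcal/mol and -0.3 kcal/mol; this step lies at the upper edge of that span. A next step of this class computed alike: its barrier at M06-2X/def2-TZVP plus the class's median, give or take 0.7 kcal/mol, is what to expect at ωB97M-V/def2-TZVP: it held in eight of ten or more of these steps. This step's own sum, 9.2 kcal/mol, misses its barrier at ωB97M-V/def2-TZVP by 0.7 kcal/mol: within the allowance; taken as it is, the barrier at M06-2X/def2-TZVP misses that at ωB97M-V/def2-TZVP by 0.3 kcal/mol; this step is one of the 127 steps counted.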